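`O=[S@@:7]1[CH2:3][CH:9]=[CH:4][C@H:5](c2ccncc2)[O:2]1`

The ring in which the bonds change runs from S7 through C3, C9, C4, C5 and O2 back to S7, in the reaction `O=[S@@:7]1[CH2:3][CH:9]=[CH:4][C@H:5](c2ccncc2)[O:2]1>>O=[S:7]=[O:2].c1cc(/[CH:5]=[CH:4]\[CH:9]=[CH2:3])ccn1`. The step drawn here, read from left to right, is a retro-hetero-Diels-Alder loss of sulfur dioxide from a sultine to a diene.

What does the reactant carry at these atoms? S7 is bonded to ring atoms C3 and O2 and bears a further oxygen, outside the ring, through a double bond. C3 is a methylene carbon. C9-C4 is the double bond of the ring. C5 bears one hydrogen and a pyridine ring, joined through the pyridine carbon para to its nitrogen, and it is bonded to O2. S7 and C5 are both stereocentres as drawn.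

Which links of the ring are lost? C3-S7 breaks and C5-O2 breaks, and the ring opens into two molecules in the same step.

What is new in these two molecules? In sulfur dioxide, O2-S7 rises to a double bond, and S7 bears two doubly bonded oxygens. In the open chain, C3-C9 and C4-C5 each rise to a double bond, while C9-C4 drops to a single bond. C3 is now a methylene end, and C5 bears the pyridine ring at the other end of the diene.

The two barriers told here count from the reactant at its lowest located minimum; in this class one molecule passes through the saddle point; all at B3LYP-D3(BJ)/def2-SVP, geometries and harmonic frequencies too, as an ideal gas at 298.15 K and 1 atm. The path computed for this step runs through the exo saddle point. From electronic to Gibbs free energy a barrier adds three changes: zero-point energy, thermal enthalpy, and entropy times minus the temperature. This step's barrier is 21.7 kcal/mol in electronic energy and 19.9 kcal/mol in free energy: a correction of -1.8 kcal/mol. -0.2 kcal/mol is the entropy term by itself: translation and nearly all rotation of the single molecule carry through to the saddle point unchanged. Counted over 324 of the class's steps, the correction has a median of -1.9 kcal/mol; the middle four fifths reach from -2.3 kcal/mol to -1.2 kcal/mol; the step told here lies inside that range. With only the electronic barrier of a further step in hand: take off 1.9 kcal/mol, keep 0.7 kcal/mol as margin; at least four of five counted steps lay inside. 21.7 kcal/mol less 1.9 kcal/mol leaves 19.8 kcal/mol; computed: 19.9 kcal/mol; the gap, 0.1 kcal/mol, lies inside the margin.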